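Which bonds have to be made and broken in `C/[N+:5]([CH2-:6])=[CH:3]\[C:4](C)=O.C[C:1]#[C:2]c1ncco1>>C[N:5]1[CH2:6][C:1](C)=[C:2](c2ncco2)[C@@H:3]1[C:4](C)=O`? You make C3-C2 and C6-C1, and the drawing has none that breaks. Follow the atoms. C3 carries the acetyl group, and C6 is the methylene end on N5. C2 carries the oxazole ring, and C1 carries a methyl group. C2-C1 is a triple bond on the left and a double bond on the right, and C3-N5 goes from a double bond to a single bond. The product holds a new five-membered ring.

The step drawn here, read from left to right, is a 1,3-dipolar cycloaddition of an azomethine ylide to an alkyne.

Now a plain question: how high is the barrier? You have one saddle point, and you can quote it as several numbers, all correct. Which kind of energy do you take? Which level? Which medium? How far apart do the answers lie?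

Fix the convention before anything else: unless something else is named, barriers are counted from the complex of the two partners and given in electronic energy, in the gas phase, at ωB97M-V/def2-TZVP//B3LYP-D3(BJ)/def2-SVP. Here the calculation finds a barrier that comes to 9.9 kcal/mol above the complex of the two partners, in electronic energy at ωB97M-V/def2-TZVP//B3LYP-D3(BJ)/def2-SVP in the gas phase.

Now walk through the kinds of energy, one at a time, for this same saddle point. What happens once zero-point energy comes in? You get a barrier that comes to 10.2 kcal/mol above the complex of the two partners, in electronic energy with zero-point energy at ωB97M-V/def2-TZVP//B3LYP-D3(BJ)/def2-SVP in the gas phase.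

Take the next kind, and you have a barrier that comes to 9.4 kcal/mol above the complex of the two partners, in enthalpy at ωB97M-V/def2-TZVP//B3LYP-D3(BJ)/def2-SVP in the gas phase.

And free energy? In its harmonic form the calculation reaches a barrier that comes to 12.1 kcal/mol above the complex of the two partners, in free energy (harmonic, 1 atm) at ωB97M-V/def2-TZVP//B3LYP-D3(BJ)/def2-SVP in the gas phase.

What do the low modes do to that? Their treatment brings you to a barrier that comes to 11.3 kcal/mol above the complex of the two partners, in free energy (low modes after Grimme, 1 atm) at ωB97M-V/def2-TZVP//B3LYP-D3(BJ)/def2-SVP in the gas phase.

One choice remains, the standard state. For a dissolved species, the standard state of a free energy is the fixed reference concentration to which that free energy refers. Switch to it, and the harmonic treatment gives a barrier that comes to 12.1 kcal/mol above the complex of the two partners, in free energy (harmonic, 1 M) at ωB97M-V/def2-TZVP//B3LYP-D3(BJ)/def2-SVP in the gas phase.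

Now keep the geometries and change the level of the energies. On the geometries optimised at B3LYP-D3(BJ)/def2-SVP, the saddle point's and those of the minima on both sides, the barrier in electronic energy above the complex of the two partners in the gas phase comes to 8.7 kcal/mol at B3LYP-D3(BJ)/def2-SVP, 10.0 kcal/mol at M06-2X/6-311+G(d,p), 10.1 kcal/mol at ωB97X-D/6-311+G(d,p) and 9.9 kcal/mol at ωB97M-V/def2-TZVP.

Last, does a solvent continuum move the barrier? Start with the first solvent: going from the gas phase to the SMD (solvation model based on density) continuum model of acetonitrile at B3LYP-D3(BJ)/def2-SVP, in electronic energy, moves the barrier, counted from the complex of the two partners, by 0.2 kcal/mol: the two values count as about the same. Now take the other solvent: going from the gas phase to the SMD (solvation model based on density) continuum model of toluene at B3LYP-D3(BJ)/def2-SVP, in electronic energy, moves the barrier, counted from the complex of the two partners, by 0.2 kcal/mol: the two values count as about the same.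

Where does the step lead?

The step has a -62.8 kcal/mol reaction energy between the minima at the two ends of the path, in electronic energy at B3LYP-D3(BJ)/def2-SVP in the gas phase.

The same step has a -69.6 kcal/mol reaction energy between the minima at the two ends of the path, in electronic energy at ωB97M-V/def2-TZVP//B3LYP-D3(BJ)/def2-SVP in the gas phase.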